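How far along its path does the saddle point of this step lie, and where does that place the step among the others of its class?

At the reactant end of the path, before any bond has started to change, there is one molecule, a lactone with a ring of four atoms, and the reaction runs from it to two molecules: `C=[C:6]1[O:3][C:2](=O)[C@@:9]1(C)C(=O)C(F)(F)F>>C=[C:6]=[O:3].C[C:9](C(=O)C(F)(F)F)=[C:2]=O`.

The step drawn here, read from left to right, is a [2+2] cycloreversion of a 4-alkylidene beta-lactone to two ketenes.

The ring of the reactant runs from C6 to O3, on to C2, on to C9 and back to C6. Each of these atoms can be taken in turn. C6 is joined to O3 and to C9, and it carries a methylene group outside the ring through a carbon-carbon double bond. O3 is the ring oxygen, and single bonds link it to C6 and to C2. C2 is the carbonyl carbon of the lactone, with a doubly bonded oxygen outside the ring. C9 is a quaternary stereocentre: besides C2 and C6 it carries a methyl group and a trifluoroacetyl group, which is a carbonyl carbon bearing a trifluoromethyl group.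

Two bonds of the ring break, and they stand opposite each other in it: C9-C6 and C2-O3. No bond forms between atoms that were apart. The other two ring bonds stay, and each changes its order: C9-C2 rises to a double bond, and O3-C6 rises to a double bond. The ring thus comes apart into two fragments.

One fragment holds C6 and O3. It keeps the methylene group on C6 and leaves as the ketene `C=C=O`, whose oxygen is the former ring oxygen. The other fragment holds C9 and C2 and leaves as the ketene `C[C:9](=[C:2]=O)C(=O)C(F)(F)F`. In it, C2 keeps its own oxygen and stands between that oxygen and C9. C9 keeps the methyl group and the trifluoroacetyl group, has three neighbours and is a stereocentre no longer. None of the bonds inside the trifluoroacetyl group changes as drawn.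

Counted from the minimum at the reactant end of the path, the energies are electronic, at B3LYP-D3(BJ)/def2-SVP in the gas phase; how far a bond has come is measured by the share made of its change in Wiberg bond order from end to end of the path. 46.1 kcal/mol up to the saddle point, +11.0 kcal/mol from end to end of the path. The saddle point has C9-C6 at 1.84 Å (bond order 0.51) and C2-O3 at 2.20 Å (bond order 0.16). The 53 steps of its class, computed alike, have a median of 57% for how far the two breaking bonds have come at the saddle point, and eight of ten lie between 54% and 62%; here it is 65% on the mean: this step lies over the upper end of that span. These steps split at their median reaction energy, +24.5 kcal/mol: the less uphill half has its saddle points at a median of 60%, the other half at 56%: in this class the bonds have come further at the saddle points of the less uphill steps; this step is of the less uphill half. Three classes computed alike, in the order of their median reaction energies, each with that median and with the median of how far the bonds have come at its saddle points: an epoxidation of an alkene by a peracid (the Prilezhaev reaction), 177 steps: -53.6 kcal/mol, 27%; a 1,3-dipolar cycloaddition of a diazo compound to an imine, 53 steps: -14.6 kcal/mol, 37%; this step's class, 53 steps: +24.5 kcal/mol, 57%. Of every 100 steps of this step's class 0 have the bond in C9-C6's place further along at the saddle point, 98 the one in C2-O3's place, and in 2 the two are level or no call can be made; in this step C2-O3 is the further along. On a next step of this step's class allow for 5 points to either side of the class's median: eight of ten or more of its steps lie within that.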